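The step as drawn is `CO[c:4]1[cH:7][cH:8]o[cH:1]1.C1COC(C[CH:9]=[O:3])O1>>CO[C:4]1=[CH:7][C@H:8]2O[C@@H:1]1[O:3][C@@H:9]2CC1OCCO1`. On the furan ring a methoxy group sits on C4, and C4 is bonded to C1, which also carries the ring oxygen. C8 is the other carbon on that ring oxygen, and it is bonded to C7. In the aldehyde, C9 is the carbonyl carbon, double-bonded to O3, and one methylene links it to the acetal carbon of the dioxolane ring. Two bonds form, C8-C9 and C1-O3. C9-O3 drops to a single bond, and C7-C4 rises to a double bond. The old ring oxygen ends up as a bridge between C1 and C8.

As drawn, from left to right, this step is a hetero-Diels-Alder reaction of a diene with a heterodienophile.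

The forecaster reasoned that the methoxy group would enrich the furan and lower the barrier somewhat. It judged the aldehyde to be a weak partner, with an acetal that would neither conjugate with C9 nor strongly withdraw from it. The forecaster argued that the furan would have to give up its ring stabilisation on the way up, and that this should raise the barrier noticeably. For the overall energy, it reasoned that two new sigma bonds would replace two pi bonds; it thought the bicyclic acetal product and the lost ring stabilisation would hold the drive back.

For the numbers, unless something else is named, an energy here is an electronic energy at ωB97M-V/def2-TZVP on geometries from B3LYP-D3(BJ)/def2-SVP in the gas phase and a barrier is counted from the separated molecules. The calculation places this step at a barrier of 24.7 kcal/mol above the separated molecules, in electronic energy at ωB97M-V/def2-TZVP//B3LYP-D3(BJ)/def2-SVP in the gas phase. The blind forecast of 30.0 kcal/mol for the barrier in electronic energy above the separated molecules at ωB97M-V/def2-TZVP//B3LYP-D3(BJ)/def2-SVP in the gas phase lies 5.3 kcal/mol over the calculated value.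

Next on the ladder of energies comes a barrier of 26.6 kcal/mol above the separated molecules, in electronic energy with zero-point energy at ωB97M-V/def2-TZVP//B3LYP-D3(BJ)/def2-SVP in the gas phase. Enthalpy gives a barrier of 25.8 kcal/mol above the separated molecules, in enthalpy at ωB97M-V/def2-TZVP//B3LYP-D3(BJ)/def2-SVP in the gas phase. The harmonic free energy gives a barrier of 39.6 kcal/mol above the separated molecules, in free energy (harmonic, 1 atm) at ωB97M-V/def2-TZVP//B3LYP-D3(BJ)/def2-SVP in the gas phase.

The treatment of low modes after Grimme gives each vibration an entropy between that of a harmonic oscillator and that of a free rotor, the softer the vibration the closer to the rotor, while zero-point energy and enthalpy stay harmonic. That treatment gives a barrier of 40.7 kcal/mol above the separated molecules, in free energy (low modes after Grimme, 1 atm) at ωB97M-V/def2-TZVP//B3LYP-D3(BJ)/def2-SVP in the gas phase. A change of standard state gives a barrier of 37.7 kcal/mol above the separated molecules, in free energy (harmonic, 1 M) at ωB97M-V/def2-TZVP//B3LYP-D3(BJ)/def2-SVP in the gas phase. With the Grimme treatment, the same change gives a barrier of 38.8 kcal/mol above the separated molecules, in free energy (low modes after Grimme, 1 M) at ωB97M-V/def2-TZVP//B3LYP-D3(BJ)/def2-SVP in the gas phase.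

Now the method itself: the barrier in electronic energy above the separated molecules in the gas phase, always with the saddle point and the minima on both sides as optimised at B3LYP-D3(BJ)/def2-SVP, comes to 22.8 kcal/mol at B3LYP-D3(BJ)/def2-SVP, 26.2 kcal/mol at M06-2X/def2-TZVP, 25.6 kcal/mol at ωB97X-D/6-311+G(d,p), 24.5 kcal/mol at ωB97X-D/def2-SVP and 24.7 kcal/mol at ωB97M-V/def2-TZVP. Taken one at a time, going from B3LYP-D3(BJ)/def2-SVP to M06-2X/def2-TZVP//B3LYP-D3(BJ)/def2-SVP, in electronic energy in the gas phase, raises the barrier, counted from the separated molecules, by 3.4 kcal/mol. In the same way, going from B3LYP-D3(BJ)/def2-SVP to ωB97X-D/6-311+G(d,p)//B3LYP-D3(BJ)/def2-SVP, in electronic energy in the gas phase, raises the barrier, counted from the separated molecules, by 2.8 kcal/mol. Likewise, going from B3LYP-D3(BJ)/def2-SVP to ωB97X-D/def2-SVP//B3LYP-D3(BJ)/def2-SVP, in electronic energy in the gas phase, raises the barrier, counted from the separated molecules, by 1.7 kcal/mol.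

The step comes with a 5.9 kcal/mol reaction energy between the minima at the two ends of the path, in electronic energy at ωB97M-V/def2-TZVP//B3LYP-D3(BJ)/def2-SVP in the gas phase. The path also shows a 12.2 kcal/mol reaction energy between the minima at the two ends of the path, in electronic energy at B3LYP-D3(BJ)/def2-SVP in the gas phase. The step also carries a -6.1 kcal/mol reaction energy between the separate, relaxed molecules of the two sides, in electronic energy at ωB97M-V/def2-TZVP//B3LYP-D3(BJ)/def2-SVP in the gas phase. The blind forecast of -8.0 kcal/mol for the reaction energy in electronic energy between the separate, relaxed molecules of the two sides at ωB97M-V/def2-TZVP//B3LYP-D3(BJ)/def2-SVP in the gas phase lies 1.9 kcal/mol under the calculated value and counts as a hit.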